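`N[c:2]1n[c:5](N)[nH:9][c:4]1N`

Amino groups sit on three of the reacting atoms, C2, C4 and C5, and a hydrogen sits on the fourth, N9, in the step `N[c:2]1n[c:5](N)[nH:9][c:4]1N>>[H]/[N:9]=[C:4](\N)[C@:2]1(N)N=[C:5]1N`. Steps of two public data sets, computed anew, with the same pattern of forming, breaking and order-changing bonds between the same elements make up its class.

What is the reactant? It is an imidazole ring carrying three amino groups, and you can walk round it yourself: C2, an unlabelled ring nitrogen, C5, N9, C4, and back to C2. Three carbons and two nitrogens make a five-membered ring. C2 and C4 are bonded to each other, and each bears an amino group. C5 stands between the two ring nitrogens and bears an amino group as well. N9 is the ring nitrogen with the hydrogen, bonded to both C4 and C5. The unlabelled ring nitrogen is bonded to C2 and C5 and bears no hydrogen.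

Which bonds change? C5-C2 forms, between two carbons that are both bonded to the unlabelled nitrogen in the reactant. N9-C5 breaks, and that opens the five-membered ring. C4-C2 drops to a single bond, and N9-C4 rises to a double bond. At the saddle point, C2, C4, C5 and N9 form a ring of four atoms.

And what do you have at the end? New in the product is a three-membered ring of C2, C5 and the unlabelled nitrogen, with a double bond from that nitrogen to C5. C2 now bears its amino group and C4 outside this ring, and C4 bears an amino group and the doubly bonded N9 with its hydrogen.

On geometries from B3LYP-D3(BJ)/def2-SVP throughout: electronic energies in the gas phase, with barriers from the minimum at the reactant end of the path. -0.7 kcal/mol: by so much this step's barrier moves from M06-2X/def2-TZVP, 79.1 kcal/mol, to ωB97M-V/def2-TZVP, 78.4 kcal/mol. The 52 steps of its class computed alike show -1.0 kcal/mol in the median for that change, eight of ten between -1.5 kcal/mol and -0.6 kcal/mol: this step lies inside that span. What to allow for on a next step of this class computed alike: 0.5 kcal/mol around the barrier at M06-2X/def2-TZVP with the class's median added, as in eight of ten or more of these steps. On this step itself 79.1 kcal/mol with the median added gives 78.1 kcal/mol, 0.3 kcal/mol from the 78.4 kcal/mol at ωB97M-V/def2-TZVP: within that allowance; taken as it is, the barrier at M06-2X/def2-TZVP misses that at ωB97M-V/def2-TZVP by 0.7 kcal/mol; this step is one of the 52 steps counted.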